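The reactant end of the path holds two molecules, the diazo compound `CC(=O)[CH:3]=[N+:1]=[N-:5]` and the alkyne `C1COC([C:7]#[CH:4])O1`. In the diazo compound, C3 carries the acetyl group and one hydrogen and is doubly bonded to N1; N1 bears the formal positive charge and is doubly bonded to N5, which bears the formal negative charge. In the alkyne, a triple bond joins C4, which carries a hydrogen, to C7, which carries a ring with two oxygen atoms. The reaction as drawn is `CC(=O)[CH:3]=[N+:1]=[N-:5].C1COC([C:7]#[CH:4])O1>>CC(=O)[C@@H:3]1[N:1]=[N:5][C:7](C2OCCO2)=[CH:4]1`. As drawn, from left to right, this step is a 1,3-dipolar cycloaddition of a diazo compound to an alkyne.

Reading across the arrow, the chain C3, N1, N5 has its two ends joined to the two carbons of the triple bond: C3 to C4 and N5 to C7. Two bonds form, C3-C4 and N5-C7. C3-N1 drops to a single bond. C4-C7 is drawn triple on the left and double on the right. The product `CC(=O)[C@H:3]1[CH:4]=[C:7](C2OCCO2)[N:5]=[N:1]1` holds a ring of five atoms, in which C3 keeps its acetyl group and its hydrogen, C4 keeps its hydrogen and C7 keeps the ring with the two oxygen atoms. Two matters remain open from the drawing alone: how high the barrier on this path stands, and where the transition state lies along it. Unless something else is named, barriers are counted from the complex of the two partners and given in electronic energy, in the gas phase, at B3LYP-D3(BJ)/def2-SVP. Bond orders are Wiberg bond orders in the IAO basis.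

On the way from one end to the other, the distances to follow are C3-C4 and N5-C7. 25% of the way along the stretch of the path in which the bonds change, the electronic energy at B3LYP-D3(BJ)/def2-SVP in the gas phase lies 19.4 kcal/mol above the complex of the two partners; C3-C4 measures 2.30 Å (bond order 0.22), N5-C7 measures 2.33 Å (0.19). How high is the transition state on the way to the new bonds C3-C4 and N5-C7? The calculation gives a barrier of 20.3 kcal/mol at B3LYP-D3(BJ)/def2-SVP in the gas phase, in electronic energy, above the complex of the two partners. Beside it stands a barrier of 21.8 kcal/mol at ωB97M-V/def2-TZVP//B3LYP-D3(BJ)/def2-SVP in the gas phase, in electronic energy, above the complex of the two partners. Where does the transition state lie on the stretch that joins C3 to C4 and N5 to C7? 33% of the stretch of the path in which the bonds change lies before the transition state. How far have the forming bonds C3-C4 and N5-C7 come at that point, by their bond orders? At the transition state the two forming bonds stand, on average, at 28% of their change in bond order; under 40% counts as early and over 60% as late, so it is early; the per cent of the stretch measures something else, the place on the way. Along the path the bonds change in one stage.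

The same atoms C3, C4, N5 and C7 come up again at the next point on the path. 76% of the way along the stretch of the path in which the bonds change, the electronic energy at B3LYP-D3(BJ)/def2-SVP in the gas phase lies 9.9 kcal/mol below the complex of the two partners; C3-C4 measures 1.67 Å (bond order 0.89), N5-C7 measures 1.84 Å (0.78). At 76% of that stretch the path is not yet at its end: the energy there lies 31.6 kcal/mol above the minimum at the product end of the path. The step has a reaction energy of -41.5 kcal/mol at B3LYP-D3(BJ)/def2-SVP in the gas phase, in electronic energy, between the minima at the two ends of the path.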